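Bonds to make and break, read from `COC(=O)[c:9]1[n:10][n:1][cH:11][n:3][n:8]1.CCO[C:7]#[CH:6]>>CCO[C:7]1=[CH:6][C@:9]2(C(=O)OC)[N:10]=[N:1][C@H:11]1[N:3]=[N:8]2`: C9-C6 forms, C11-C7 forms, and no pair of bonded atoms comes apart. As drawn, from left to right, this step is a Diels-Alder reaction of an azine with an alkyne. The left side holds two molecules. The azine `COC(=O)[c:9]1[n:10][n:1][cH:11][n:3][n:8]1` is a six-membered ring of four nitrogens and two carbons; the nitrogens lie in adjacent pairs, N10 next to N1 and N8 next to N3, and each pair links C9 to C11. C9 carries a methyl ester group and C11 carries a hydrogen. The alkyne `[CH:6]#[C:7]OCC` has an ethoxy group on C7 and a hydrogen on C6. The new bonds pair the ester-bearing C9 with the hydrogen-bearing C6, and the hydrogen-bearing C11 with the ethoxy-bearing C7. The right side holds a single molecule, `CCO[C:7]1=[CH:6][C@:9]2(C(=O)OC)[N:10]=[N:1][C@H:11]1[N:3]=[N:8]2`, a bicyclic structure in which C9 and C11 are the bridgeheads, each drawn as a stereocentre, with three two-atom bridges between them. Each bridge holds one double bond. In the carbon bridge, C6-C7, a triple bond in the alkyne, is a double bond. In the nitrogen bridges, N10-N1 rises to a double bond and N8-N3 rises to a double bond. C9-N10, C9-N8, N1-C11 and N3-C11, ring bonds of the azine, each drops to a single bond. A single level serves throughout, B3LYP-D3(BJ)/def2-SVP in the gas phase, for geometries and harmonic frequencies too; the two reaction energies told here are taken between the separate, relaxed molecules of the two sides, as the product side's energy less the reactant side's; in this class two molecules become one. The correction of this step is +3.3 kcal/mol: its reaction energy is -52.6 kcal/mol in electronic energy and -49.3 kcal/mol with zero-point energy. Zero-point energy is what vibrations hold even at absolute zero, and the correction is its change from the reactant side to the product side; one molecule made from two has more vibrations than the two had together. For the 30,156 computed steps of whatever class in which two molecules become one, the largest with 28 non-hydrogen atoms, the middle one of the corrections is +4.5 kcal/mol; four in five stay between +3.4 kcal/mol and +5.6 kcal/mol; for a similar step of a class not counted here the rule by the count of molecules says: add 4.5 kcal/mol to its electronic reaction energy; margin 1.1 kcal/mol. That count is mostly of cycloadditions, though, and a whole class of any kind can lie outside its margin. Taken by itself, this class has 182 counted steps with a median correction of +3.5 kcal/mol, and +3.0 kcal/mol to +3.9 kcal/mol holds four in five; the step told here stands inside that range. For a further step of the class: add 3.5 kcal/mol to its electronic reaction energy to obtain the one with zero-point energy; margin 0.5 kcal/mol, that range's farthest reach from its median, which covers at least four in five of the counted steps; what the margin covers is the correction's spread, not the error of a reaction energy. For this step the estimate by the count of molecules is -48.1 kcal/mol, the computed value -49.3 kcal/mol: 1.2 kcal/mol away, outside the count's margin of 1.1 kcal/mol. By the class's median, -52.6 kcal/mol plus 3.5 kcal/mol, the estimate for this step is -49.1 kcal/mol: a gap of 0.2 kcal/mol to the computed -49.3 kcal/mol, inside the class's margin of 0.5 kcal/mol; here the class's rule comes nearer.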